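In the methoxy member `COC(=O)[N-:4][N+:6](C)=[CH2:9]`, N4 bears a formal negative charge and a carbonyl group, and that carbonyl carries a methoxy group. N4 is bound to N6, which bears a formal positive charge and a methyl group and is double-bonded to the methylene carbon C9. The alkyne `Clc1cccc([C:5]#[CH:1])c1` has a triple bond between C5, which bears the meta-chlorophenyl ring, and the terminal carbon C1. The reaction as drawn for this member is `COC(=O)[N-:4][N+:6](C)=[CH2:9].Clc1cccc([C:5]#[CH:1])c1>>COC(=O)[N:4]1[N:6](C)[CH2:9][C:5](c2cccc(Cl)c2)=[CH:1]1`. C9-C5 and N4-C1 form in the same step. The product holds a five-membered ring.

The trifluoromethyl member `C[N+:6](=[CH2:9])[N-:4]C(=O)C(F)(F)F` has a trifluoromethyl group on the carbonyl carbon in place of the methoxy group. The alkyne stays the same. The changed group stands on no reacting atom: it is bound to the carbonyl carbon, and that carbon is bound to N4.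

The forecaster reasoned that the carbonyl is the main sink for the negative charge on N4. The methoxy oxygen should feed electrons back into its carbonyl and partly shut that sink. The trifluoromethyl group should make the carbonyl pull the nitrogen lone pair in much more strongly. The forecaster expected a less nucleophilic dipole from that change, with N4 less available for bonding to C1. The forecaster argued that the alkyne carries no strong acceptor, so the barrier should depend mainly on how well the dipole donates. The forecaster also thought that the trifluoromethyl group would make C9 more electrophilic toward C5, but it expected this only to soften the outcome. The forecaster concluded that the methoxy member would have the lower barrier and estimated the gap between the two.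

Unless the sentence names something else, read every energy as electronic energy at ωB97M-V/def2-TZVP on geometries from B3LYP-D3(BJ)/def2-SVP in the gas phase and every barrier as measured from the separated molecules. The blind forecast that the methoxy member would have the lower barrier holds: the barrier in electronic energy above the separated molecules at ωB97M-V/def2-TZVP//B3LYP-D3(BJ)/def2-SVP in the gas phase for the trifluoromethyl member, 12.7 kcal/mol, is higher than that for the methoxy member, 6.4 kcal/mol. As for the size, the blind forecast of 1.5 kcal/mol for the gap by which the methoxy member would lie below the other, both barriers taken in electronic energy above the separated molecules at ωB97M-V/def2-TZVP//B3LYP-D3(BJ)/def2-SVP in the gas phase, came out 4.8 kcal/mol too small. Taking the methoxy member as the reference, the barrier in electronic energy above the separated molecules at ωB97M-V/def2-TZVP//B3LYP-D3(BJ)/def2-SVP in the gas phase of the trifluoromethyl member lies 6.3 kcal/mol above that of the methoxy member.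

The changed group stands one atom away from N4. The bond to ask about next is N4-C1. In the optimised structures, N4-C1 at the transition state of the trifluoromethyl member, 2.19 Å, is longer than that bond at the transition state of the methoxy member, 2.12 Å. The other forming bond is C9-C5, at the methylene end. C9-C5 at the transition state of the trifluoromethyl member, 2.26 Å, is shorter than that bond at the transition state of the methoxy member, 2.39 Å.

Bond orders are Wiberg bond orders in the IAO basis, at B3LYP-D3(BJ)/def2-SVP. How far have the two forming bonds come? The mean share of their change in bond order that the two forming bonds have made at the transition state of the methoxy member, 25%, and that at the transition state of the trifluoromethyl member, 28%, are about the same. Within each member, N4-C1 and C9-C5 are about equally far along at the transition state of the methoxy member, and at the transition state of the trifluoromethyl member, C9-C5 and N4-C1 are about equally far along. The evenness of the two bonds has its own measure: the synchronicity at the transition state of the trifluoromethyl member, 0.97, is larger than that at the transition state of the methoxy member, 0.91. On the position along the path, the transition state is early in both members.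

Now the end of the step. The reaction energy in electronic energy between the separate, relaxed molecules of the two sides at ωB97M-V/def2-TZVP//B3LYP-D3(BJ)/def2-SVP in the gas phase for the trifluoromethyl member, -58.8 kcal/mol, is higher than that for the methoxy member, -68.0 kcal/mol. The method behind the geometries gives barriers of its own. The barrier in electronic energy above the separated molecules at B3LYP-D3(BJ)/def2-SVP in the gas phase for the trifluoromethyl member, 7.2 kcal/mol, is higher than that for the methoxy member, 1.3 kcal/mol.

Does the barrier go along with the C9-C5 distance at the transition state?

In this pair the lower barrier in electronic energy above the separated molecules at ωB97M-V/def2-TZVP//B3LYP-D3(BJ)/def2-SVP in the gas phase goes with the longer C9-C5 distance at the transition state.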